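The bonds to make and break stand in `CCC[C:5]#[N+:9][C-:1](C)[CH:7]=[C:8](C)[CH3:2]>>CCC/[CH:5]=[N:9]/[C:1](C)=[CH:7]\[C:8](C)=[CH2:2]`: H2-C5 has to form and H2-C2 has to break. As drawn, from left to right, this step is a [1,6] shift of hydrogen from a methyl group, cis to the dipole on the far carbon of the vinyl group, to the nitrile carbon of a C-vinyl nitrile ylide, giving a 2-azatriene. The reactant is neutral overall but carries formal charges: a plus on N9 and a minus on C1. C5 carries a propyl group, has no hydrogen and is triple-bonded to N9. N9 links C5 to C1. C1 carries a methyl group and the vinyl carbon C7, which bears one hydrogen and is double-bonded to C8. C8 carries another methyl group and C2, a methyl carbon with three hydrogens, one of them H2. C2-C8 rises to a double bond, which leaves C2 a methylene end. C7-C1 rises to a double bond, and C8-C7 drops to a single bond. The product has no formal charges, and C5 now bears the former H2 beside the propyl group and has a double bond to N9. Barriers from the reactant at its lowest located minimum, in electronic energy, in the gas phase, on geometries optimised at B3LYP-D3(BJ)/def2-SVP. At B3LYP/def2-SVP this step's barrier is 11.5 kcal/mol, at B3LYP-D3(BJ)/def2-SVP 10.3 kcal/mol: a move by -1.2 kcal/mol. The median move among 166 steps of its class computed alike is -1.9 kcal/mol; eight of ten are found in the span from -3.2 kcal/mol to -0.7 kcal/mol: this step lies inside that span. What carries over to a next step computed alike is the barrier at B3LYP/def2-SVP plus the class's median, with an allowance of 1.3 kcal/mol, as an estimate of the barrier at B3LYP-D3(BJ)/def2-SVP: of the steps counted, eight of ten or more bear that out. Taken as it is, this step's barrier at B3LYP/def2-SVP misses the one at B3LYP-D3(BJ)/def2-SVP by 1.2 kcal/mol; after the median is added the sum, 9.6 kcal/mol, stands 0.7 kcal/mol away, within the allowance. None of the 166 steps counted is this step.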